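I start from the drawing: `CC[N+:2](=[CH2:9])[O-:5].FC(F)(F)[CH:1]=[CH2:6]>>CC[N:2]1[CH2:9][C@@H:1](C(F)(F)F)[CH2:6][O:5]1`. Look at what sits at the reacting atoms. C9 is a bare methylene end, double-bonded to N2. N2 also carries O5 and an ethyl group. O5 holds the formal negative charge, and N2 holds the formal positive one. On the other molecule, the trifluoromethyl group sits on C1. C6 is a bare methylene end. Partner A is `[CH2:9]=[N+:2]([O-:5])CC`, which bears N2, O5 and C9, and partner B is `[CH2:6]=[CH:1]C(F)(F)F`, which bears C1 and C6.

The step drawn here, read from left to right, is a 1,3-dipolar cycloaddition of a nitrone to an alkene.

Now the bonds. Two bonds must form: C9-C1 and O5-C6. C9-N2 drops to a single bond, and C1-C6 drops to a single bond. The drawn product has a five-membered ring of N2, C9, C1, C6 and O5. The trifluoromethyl group ends up on that ring, at C1. I fix that and move on.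

Before any number, I set down what a forecaster expected from these structures. The forecaster reasoned that C9-C1 would be the stronger of the two new bonds. It expected C9-C1 to be shorter and further along than O5-C6. It guessed a value for each of the two distances. The forecaster reasoned that bringing two molecules together would carry an entropic cost, and that the trifluoromethyl group would ease the climb only mildly. It guessed a value for the barrier above the complex of the two partners.

Now I go to the saddle point. This is the exo path, with five atoms in the reacting ring. The optimised structure has C9-C1 at 2.22 Å and O5-C6 at 2.05 Å at the transition state. For the C9-C1 distance, the forecast of 2.18 Å for C9-C1 proved 0.04 Å too short, which counts as a hit. The forecast of 2.30 Å for O5-C6 proved 0.25 Å too long.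

How far has each bond come? By bond order is meant the Wiberg bond order in the IAO basis, by charge the IAO charge, at B3LYP-D3(BJ)/def2-SVP. I read C9-C1 with a bond order of 0.36 at the transition state and O5-C6 with a bond order of 0.39. The two drawn double bonds appear as C9-N2 with a bond order of 1.40 and C1-C6 with a bond order of 1.50. C9-C1 stands at 37% of its change in bond order, and O5-C6 stands at 39% of its change in bond order. The pair comes with a synchronicity of 0.97 at the transition state.

Next I settle the sequence. The blind forecast that C9-C1 would be further along than O5-C6 at the transition state does not hold: O5-C6 and C9-C1 are about equally far along at the transition state. Along the path O5-C6 and C9-C1 change together. Along the path the bonds change in one stage. Where does this point lie between the two ends? This is an early transition state.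

Which partner gives electrons? Partner A has given up 0.07 e of charge at the transition state, and partner B has taken up 0.07 e of charge at the transition state. I check the frontier orbitals next: the gap from the HOMO of partner A to the LUMO of partner B at B3LYP-D3(BJ)/def2-SVP, 5.2 eV, is smaller than the gap from the HOMO of partner B to the LUMO of partner A at B3LYP-D3(BJ)/def2-SVP, 7.8 eV.

Now I want the height of the climb. Unless something else is named, barriers are counted from the complex of the two partners and given in free energy (harmonic, 1 atm), in the gas phase, at ωB97M-V/def2-TZVP//B3LYP-D3(BJ)/def2-SVP. The calculation gives a barrier that comes to 17.1 kcal/mol in free energy (harmonic, 1 atm) above the complex of the two partners at ωB97M-V/def2-TZVP//B3LYP-D3(BJ)/def2-SVP in the gas phase. On the height, the blind forecast of 22.0 kcal/mol for the barrier in free energy (harmonic, 1 atm) above the complex of the two partners at ωB97M-V/def2-TZVP//B3LYP-D3(BJ)/def2-SVP in the gas phase proved 4.9 kcal/mol too high.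

One question remains: where does the step end? At the closed ring I find a C9-C1 distance of 1.55 Å at the product end of the path and an O5-C6 distance of 1.43 Å. The step finishes with a reaction energy that comes to -24.8 kcal/mol in free energy (harmonic, 1 atm) between the minima at the two ends of the path at ωB97M-V/def2-TZVP//B3LYP-D3(BJ)/def2-SVP in the gas phase.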